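Draw the two molecules and look at their reacting ends before anything else. The first is `CC(=O)[N-:1][N+:3](C)=[CH2:9]`. N1 carries the acetyl group and a formal minus charge. Its neighbour N3 carries a methyl group and a formal plus charge, and N3 is double-bonded to C9, a bare methylene end with two hydrogens and no other group. The second molecule is `COB(OC)[C:2]#[CH:6]`. Its triple bond runs between C2 and C6. C2 carries the boron with its two methoxy groups, and C6 carries one hydrogen.

Each molecule offers two reacting ends, and that gives two ways to put them together. In both, two new bonds form and a five-membered ring closes around both nitrogens, with the old triple bond left as a double bond. The path called substituted carbon at nitrogen is drawn as `CC(=O)[N-:1][N+:3](C)=[CH2:9].COB(OC)[C:2]#[CH:6]>>COB(OC)[C:2]1=[CH:6][CH2:9][N:3](C)[N:1]1C(C)=O`. Here C9-C6 forms and N1-C2 forms, and the boron-bearing carbon ends up bonded to the acetyl-bearing nitrogen. The path called substituted carbon at carbon is drawn as `CC(=O)[N-:1][N+:3](C)=[CH2:9].COB(OC)[C:2]#[CH:6]>>COB(OC)[C:2]1=[CH:6][N:1](C(C)=O)[N:3](C)[CH2:9]1`. Here C9-C2 forms and N1-C6 forms, and the boron-bearing carbon ends up bonded to the old methylene carbon. On both paths C9-N3 drops to a single bond.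

From the structures alone, one would expect the two ends of the first molecule to behave differently. The forecaster reasoned that C9 would be the electrophilic end and that N1 would be the nucleophilic end. The forecaster reasoned that the boron would polarize the triple bond and leave C6 as the electron-poor carbon. The forecaster thought that C2 would tolerate negative charge best, since that charge could spread into the boron. N1 should then pair with C6, and C9 should pair with C2. The forecaster argued that the other pairing would force the boryl group and the acetyl group together in the forming ring. The boryl group would instead sit beside the small methylene carbon on the path that joins C9 to C2. The forecaster expected that the substituted carbon at carbon path would have the lower barrier.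

The level is ωB97M-V/def2-TZVP//B3LYP-D3(BJ)/def2-SVP in the gas phase, the energies are given in electronic energy and a barrier is counted from the separated molecules, unless something else is named. On the barriers, the blind forecast that the substituted carbon at carbon path would have the lower barrier does not hold: the barrier in electronic energy above the separated molecules at ωB97M-V/def2-TZVP//B3LYP-D3(BJ)/def2-SVP in the gas phase on the substituted carbon at carbon path, 9.1 kcal/mol, and that on the substituted carbon at nitrogen path, 9.5 kcal/mol, are about the same.

Now for the saddle points themselves, and what the two new bonds look like there. Charges are IAO charges and bond orders are Wiberg bond orders in the IAO basis, at B3LYP-D3(BJ)/def2-SVP. The transition state is early in both paths. With the boron-bearing carbon heading for the acetyl-bearing nitrogen, the optimised structure has C9-C6 at 2.02 Å and N1-C2 at 2.61 Å at the transition state of the substituted carbon at nitrogen path. Of that pair, C9-C6 is further along than N1-C2 at the transition state of the substituted carbon at nitrogen path. Turning to the other pairing, the calculation finds C9-C2 at 2.40 Å and N1-C6 at 2.10 Å at the transition state of the substituted carbon at carbon path.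

Setting the two barriers side by side, the barrier in electronic energy above the separated molecules at ωB97M-V/def2-TZVP//B3LYP-D3(BJ)/def2-SVP in the gas phase of the substituted carbon at nitrogen path and that of the substituted carbon at carbon path lie 0.4 kcal/mol apart, which counts as about the same. The substituted carbon at carbon path and the substituted carbon at nitrogen path lie too close to name a winner.

What, then, can be said of the atoms that carry the new bonds? At the methylene end, the charge on C9 at the transition state of the substituted carbon at carbon path, -0.14 e, and that at the transition state of the substituted carbon at nitrogen path, -0.14 e, are about the same. At the acetyl-bearing nitrogen, the charge on N1 at the transition state of the substituted carbon at carbon path, -0.28 e, is more positive than that at the transition state of the substituted carbon at nitrogen path, -0.33 e.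

The two ring products come next, each set against the separate starting molecules: the reaction energy in electronic energy between the separate, relaxed molecules of the two sides at ωB97M-V/def2-TZVP//B3LYP-D3(BJ)/def2-SVP in the gas phase on the substituted carbon at carbon path, -61.3 kcal/mol, and that on the substituted carbon at nitrogen path, -60.7 kcal/mol, are about the same.

A second pair of barriers stands beside these: the barrier in electronic energy above the separated molecules at B3LYP-D3(BJ)/def2-SVP in the gas phase on the substituted carbon at carbon path, 4.0 kcal/mol, is higher than that on the substituted carbon at nitrogen path, 2.1 kcal/mol.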